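`C(F)(F)(c1ccc(cc1)/C=C/C(N[CH2:4][C@H:11]1[NH:9][CH2:3][C@@H:7]([C@@H:6]([OH:5])[C@H:8]1[OH:10])[OH:2])=O)F`

The part that moves is the ring C11-C8-C6-C7-C3-N9 in this molecule: `C(F)(F)(c1ccc(cc1)/C=C/C(N[CH2:4][C@H:11]1[NH:9][CH2:3][C@@H:7]([C@@H:6]([OH:5])[C@H:8]1[OH:10])[OH:2])=O)F`.

No bond forms or breaks: this is a piperidine ring leaving its chair. Hydroxyl groups sit on C8, C6 and C7, and N9 carries H9 and bonds to both C3 and C11. The arm on C11 runs through C4 to an amide nitrogen, and its acyl end carries an alkene and a benzene ring bearing a trifluoromethyl group. Both energies and geometries were obtained with the neural network potential OrbMol v2. In the chair, C4 on C11 is equatorial, O10 on C8 is axial, O5 on C6 is equatorial, O2 on C7 is equatorial and H9 on N9 is equatorial. The path starts from this chair, which need not be the lower one.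

The forecaster began from the plain parent ring, with its crest and its twist-boat penalty, and adjusted from there. In the starting chair only O10 on C8 stood axial among the heavy groups, which left little strain to release, though twisting was thought to relieve part of it and ease the end point. The forecaster then considered the gauche chain of weak hydrogen bonds among O10, O5 and O2 in the gas phase, reasoning that the twist changed the torsions around C8-C6 and C6-C7, stretched some contacts at the crest and added to the barrier. In the twist-boat the hydroxyls were expected to re-form a chain, with O10 or O2 perhaps reaching the lone pair of N9 or the amide arm, recovering much of the loss. The inversion freedom at N9 and the absence of an axial hydrogen there seemed to trim the barrier a little, and the flexible arm on C11 was judged to swing pseudo-equatorial at little cost. The forecast therefore put the barrier just below the parent value and the end point a little below the usual twist-boat penalty.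

From the chair the ring moves to a twist-boat. The potential was trained to match ωB97M-V with def2-TZVPD. The total pucker of the ring moves from 0.60 Å through 0.63 Å at the saddle to 0.75 Å. The group joined through C7-O2 turns as well. The sum of the three bond angles at N9 moves from about 335° through 334° in the transition state to about 340°. Gas-phase electronic energy is meant, counted from the first minimum. The path crosses a saddle point 13.8 kcal/mol above the start. The barrier rests on one initial conformer. The guess for the barrier, 9.5 kcal/mol, ended up 4.3 kcal/mol too low. The end lies 9.8 kcal/mol above the start. The guess for the end minus the start, 4.5 kcal/mol, was 5.3 kcal/mol too low. The path also carries a barrier of 4.0 kcal/mol for the way back. Other ways out of this chair, and the other chair, were not computed.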